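Which bonds change, and between which atoms, when nitrous oxide adds across the triple bond of this alkyne? In `Clc1ccccc1C[C:6]#[CH:4]` the triple bond joins C4, which bears a hydrogen, to C6, which bears a methylene group; that methylene group links C6 to a benzene ring with a chlorine on the ring carbon next to the point of attachment. In `[N-:8]=[N+:1]=[O:3]` the chain runs N8, N1, O3, with a negative formal charge on the end atom N8 and a positive one on the middle atom N1. The product is `Clc1ccccc1C[c:6]1[n:8][n:1][o:3][cH:4]1`. The step drawn here, read from left to right, is a 1,3-dipolar cycloaddition of nitrous oxide to an alkyne. The oxygen end of the chain bonds to the carbon with the hydrogen: O3-C4 forms. The nitrogen end bonds to the carbon with the methylene group: N8-C6 forms. These two new bonds close a five-membered ring of O3, N1, N8, C6 and C4. O3-N1, drawn double in the chain, drops to a single bond. C4-C6, drawn triple in the alkyne, drops to a double bond. The product carries neither formal charge. As its zero a barrier has the separated molecules; every barrier here is an electronic energy at B3LYP-D3(BJ)/def2-SVP; every structure stays as optimised in the gas phase; a solvent model changes the energy alone. The barrier of this step is 23.9 kcal/mol in the gas phase, 24.5 kcal/mol in a conductor-like polarizable continuum model of toluene: a change of +0.6 kcal/mol. Looking at all 99 counted steps of this class, this change of medium moves the barrier by +1.0 kcal/mol in the median; +0.8 kcal/mol to +1.3 kcal/mol covers eight of ten steps; this step belongs to those counted and lies below that span. Should a further step of the class come up, its barrier in the gas phase plus 1.0 kcal/mol stands for the one in the conductor-like model of toluene, plus or minus 0.3 kcal/mol (so far does the span reach from its median); what the margin covers is the shift's spread among the counted steps, not a model's error. Taking this step as the case, 23.9 kcal/mol plus 1.0 kcal/mol is 24.9 kcal/mol; in the conductor-like model of toluene the calculation finds 24.5 kcal/mol, so that 0.4 kcal/mol lies between the two, outside the margin; without the 1.0 kcal/mol of the rule the gap is 0.6 kcal/mol.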